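`COc1ccc([C:8]2=[CH:4][C:2](=[O:6])[C:5](=[O:10])[O:3]2)cc1`

The question is how exchanging the 4-methoxyphenyl group on C8 of `COc1ccc([C:8]2=[CH:4][C:2](=[O:6])[C:5](=[O:10])[O:3]2)cc1` for the chloro group of `[O:6]=[C:2]1[CH:4]=[C:8](Cl)[O:3][C:5]1=[O:10]` alters the step in which the ring gives off carbon monoxide. Both rings are five-membered and hold C8, C4, C2, C5 and O3, with a carbonyl oxygen O6 on C2 and a carbonyl oxygen O10 on C5. The varied group sits directly on C8, a reacting atom, and C8 is double-bonded to C4 and single-bonded to O3. Two bonds break, O3-C5 and C5-C2, and C5 departs with O10 as carbon monoxide. O3-C8 rises to a double bond, C4-C8 drops to a single bond, C2-C4 rises to a double bond and C5-O10 rises to a triple bond.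

The forecaster reasoned that the 4-methoxyphenyl group would delocalize into the ring and lower the energy of the reactant. That stabilization should be largely lost on the way to the ketene. The chloro group should stabilize the reactant much less, and its withdrawing character should encourage O3 to commit its lone pair toward C8. That motion should loosen O3-C5. The forecaster expected the chloro member to have the lower barrier and guessed how wide the gap would be.

Unless something else is named, an energy here is an electronic energy at ωB97M-V/def2-TZVP on geometries from B3LYP-D3(BJ)/def2-SVP in the gas phase, and a barrier is counted from the reactant at its lowest located minimum. On the ranking of the two members, the blind forecast that the chloro member would have the lower barrier holds: the barrier in electronic energy above the reactant at its lowest located minimum at ωB97M-V/def2-TZVP//B3LYP-D3(BJ)/def2-SVP in the gas phase for the chloro member, 18.4 kcal/mol, is lower than that for the 4-methoxyphenyl member, 28.7 kcal/mol. The blind forecast of 2.5 kcal/mol for the gap by which the chloro member would lie below the other, both barriers taken in electronic energy above the reactant at its lowest located minimum at ωB97M-V/def2-TZVP//B3LYP-D3(BJ)/def2-SVP in the gas phase, came out 7.8 kcal/mol too small. In the calculation, the barrier in electronic energy above the reactant at its lowest located minimum at ωB97M-V/def2-TZVP//B3LYP-D3(BJ)/def2-SVP in the gas phase of the 4-methoxyphenyl member lies 10.3 kcal/mol above that of the chloro member. Beside that gap stands the other pair of barriers, where the barrier in electronic energy above the reactant at its lowest located minimum at B3LYP-D3(BJ)/def2-SVP in the gas phase for the 4-methoxyphenyl member, 29.2 kcal/mol, is higher than that for the chloro member, 17.6 kcal/mol.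

Each member's transition state now needs a look. Bond orders are Wiberg bond orders in the IAO basis and charges are IAO charges, at B3LYP-D3(BJ)/def2-SVP. The next bonds to ask about are O3-C5 and C5-C2, the two that break. Taking them as a pair, the mean share of their change in bond order that the two breaking bonds have made at the transition state of the 4-methoxyphenyl member, 68%, is larger than that at the transition state of the chloro member, 62%. Bond by bond, O3-C5 is further along than C5-C2 at the transition state of the chloro member. On how evenly the bonds change, the synchronicity at the transition state of the 4-methoxyphenyl member, 0.89, is larger than that at the transition state of the chloro member, 0.72. Along the path, the transition state is late in both members.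

Each step ends in carbon monoxide and a ketene, `COc1ccc(C(=O)C=C=O)cc1` from the one member and `O=C=CC(=O)Cl` from the other. For the two sides of the step, the reaction energy in electronic energy between the separate, relaxed molecules of the two sides at ωB97M-V/def2-TZVP//B3LYP-D3(BJ)/def2-SVP in the gas phase for the chloro member, 1.8 kcal/mol, is lower than that for the 4-methoxyphenyl member, 15.1 kcal/mol.

The atoms with charges to compare are O3 and C5, the two ends of the first bond named above. At the ring oxygen, the charge on O3 at the transition state of the 4-methoxyphenyl member, -0.42 e, is more negative than that at the transition state of the chloro member, -0.38 e. At the carbon that leaves, the charge on C5 at the transition state of the chloro member, 0.34 e, is more positive than that at the transition state of the 4-methoxyphenyl member, 0.26 e. How does the charge on C5 go with the barrier in this pair?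

In this pair the lower barrier in electronic energy above the reactant at its lowest located minimum at ωB97M-V/def2-TZVP//B3LYP-D3(BJ)/def2-SVP in the gas phase goes with the more positive charge on C5 at the transition state.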